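Notes on this step, groups first. The nitrone `C=CC[N+:4](=[CH2:8])[O-:6]` has an allyl group on N4, a bare methylene end at C8, and O6 as a terminal oxygen; N4 carries the formal positive charge and O6 the formal negative one. The alkyne `c1cncc([C:1]#[CH:7])c1` has a pyridine ring on C1, joined through the ring carbon meta to the ring nitrogen, and a terminal hydrogen on C7. The reaction as drawn: `C=CC[N+:4](=[CH2:8])[O-:6].c1cncc([C:1]#[CH:7])c1>>C=CC[N:4]1[CH2:8][C:1](c2cccnc2)=[CH:7][O:6]1`.

The step drawn here, read from left to right, is a 1,3-dipolar cycloaddition of a nitrone to an alkyne.

Pairing by the labels: the methylene carbon C8 bonds to C1, the alkyne carbon that bears the pyridine ring, and the oxygen O6 bonds to the terminal carbon C7. So C8-C1 forms and O6-C7 forms, which makes two new sigma bonds, one carbon-carbon and one carbon-oxygen. C8-N4, drawn double in the nitrone, drops to a single bond. C1-C7, drawn triple in the alkyne, drops to a double bond. N4-O6 is drawn single on both sides. At the saddle point the reacting atoms form a ring of five atoms.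

The product `C=CC[N:4]1[CH2:8][C:1](c2cccnc2)=[CH:7][O:6]1` has a new five-membered ring made of N4, C8, C1, C7 and O6. In it C1 bears the pyridine ring, C7 keeps its hydrogen and is bonded to O6, and C8 keeps two hydrogens between N4 and C1. N4 still bears the allyl group, and neither N4 nor O6 has a formal charge any more. The allyl double bond and the pyridine ring are drawn the same on both sides.

Barriers from the separated molecules, in electronic energy, in the gas phase, on geometries optimised at B3LYP-D3(BJ)/def2-SVP. This step's barrier reads 14.2 kcal/mol at M06-2X/def2-TZVP and 13.2 kcal/mol at ωB97M-V/def2-TZVP, a move by -1.0 kcal/mol. The class's own record, 194 steps computed alike: a median move of -1.2 kcal/mol, eight of ten from -1.9 kcal/mol to -0.8 kcal/mol: this step lies inside that span. Add the class's median to a barrier at M06-2X/def2-TZVP: in eight of ten or more of these steps the sum lay within 0.7 kcal/mol of the barrier at ωB97M-V/def2-TZVP; on a next step of the class allow for as much. For this step the sum is 13.0 kcal/mol and the barrier at ωB97M-V/def2-TZVP 13.2 kcal/mol: 0.2 kcal/mol apart, within the allowance.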